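Start with what sits on the reacting atoms in this drawing: `Clc1ccc(C/[CH:7]=[O+:3]/[BH3-:6])cc1>>Clc1ccc(C[CH2:7][O:3][BH2:6])cc1`. The step drawn here, read from left to right, is a hydride shift from boron to carbon in the Lewis adduct of a borane and a carbonyl compound. C7 carries one hydrogen of its own, and its other single bond goes to a methylene group. That methylene group is joined to a six-membered benzene ring, and the ring carries a chlorine atom at the position opposite the methylene group. C7 has a double bond to O3. O3 has a single bond to B6, and the drawing puts a formal plus charge on O3 and a formal minus charge on B6. B6 carries three hydrogens, and H6 is the one of those three that moves. The reacting atoms therefore form a short chain, C7, O3, B6, with H6 on the boron end and the carbon at the other end of the chain. The left side is one neutral molecule and the right side is one neutral molecule, so no partner comes in or leaves. The B6-H6 bond breaks. The new H6-C7 bond forms. The C7-O3 bond drops to a single bond. The link between O3 and B6 is drawn as a single bond on both sides of the arrow. The chlorine atom, the benzene ring and the methylene group hold no bond that changes. In the product, C7 bears two hydrogens, its own and the former H6, B6 keeps two hydrogens, and the formal charges on O3 and B6 are gone. Counted from the reactant at its lowest located minimum: electronic energies, gas phase, geometries from B3LYP-D3(BJ)/def2-SVP throughout. -0.6 kcal/mol: by so much this step's barrier moves from B3LYP/def2-SVP, 16.1 kcal/mol, to B3LYP-D3(BJ)/def2-SVP, 15.5 kcal/mol. For that change the class's median is -1.0 kcal/mol over 120 steps computed alike; eight of ten lie between -1.9 kcal/mol and -0.5 kcal/mol; this step lies inside that span. In eight of ten or more of these steps the class's median, added to the barrier at B3LYP/def2-SVP, gave the barrier at B3LYP-D3(BJ)/def2-SVP to within 0.9 kcal/mol: on a next step of the class computed alike allow for that much. For this step too the sum came within the allowance: 15.1 kcal/mol, 0.4 kcal/mol from its barrier at B3LYP-D3(BJ)/def2-SVP; without the median added the miss is 0.6 kcal/mol; this step is one of the 120 steps counted.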